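Which bonds change in the step `C=[C:5]([NH-:3])[NH2+:6][C:4](=C)C>>C=[C:5]([NH:3][C:4](=C)C)[NH2:6]`, and what margin belongs on a barrier of its class? At the saddle point the reacting atoms N3, C4, N6 and C5 form a ring of four atoms. This step is classed by the bonds that change in it: a carbon-nitrogen bond forms and a carbon-nitrogen bond breaks; the other members are steps that start from one molecule, taken from two public data sets and computed anew, that share this pattern. The class takes in which changing bonds share an atom and leaves out all else in a structure; in size the members go up to 9 non-hydrogen atoms.

The reactant, `C=[C:4](C)[NH2+:6][C:5](=C)[NH-:3]`, is an open chain of seven non-hydrogen atoms. C5 stands at a branch: it bears a methylene end through a double bond and has single bonds to two nitrogens, N3 and N6. N3 is a terminal nitrogen with one hydrogen and a formal negative charge. N6 bears two hydrogens and a formal positive charge, and it links C5 to C4. C4 in turn bears a second methylene end through a double bond and a methyl group. In this molecule N3 and C4 stand apart, with C5 and N6 as the atoms between them. The step joins those two atoms: N3-C4 forms, and C4-N6 breaks. In the product, `C=[C:4](C)[NH:3][C:5](=C)[NH2:6]`, N3 bears one hydrogen and links C4 to C5, N6 is a terminal nitrogen with two hydrogens on C5, and every atom is formally neutral.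

In this class one molecule passes through the saddle point; level, geometries and harmonic frequencies: B3LYP-D3(BJ)/def2-SVP; an ideal gas, 298.15 K, 1 atm; barriers count from the minimum at the reactant end of the path. A free energy of activation holds more than the electronic barrier: the changes in zero-point energy and thermal enthalpy, and the entropy change times minus the temperature. This step's barrier is 29.1 kcal/mol in electronic energy and 27.9 kcal/mol in free energy: a correction of -1.2 kcal/mol. In the 49 steps counted for this class the median correction is -1.8 kcal/mol, four in five from -3.2 kcal/mol to -1.0 kcal/mol; this step's correction lies inside that range. Taking 1.8 kcal/mol off the electronic barrier of each of these steps gave the one in free energy to within 1.4 kcal/mol in at least four cases in five: the margin to keep. Here: 29.1 kcal/mol less 1.8 kcal/mol leaves 27.3 kcal/mol, against 27.9 kcal/mol computed: 0.6 kcal/mol apart, inside the margin.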